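`[CH:6]#[N+:5][O-:9].c1ccc([C:2](c2ncco2)=[O:7])cc1`

The ring in which the bonds change has five atoms, C6, N5 and O9 from one molecule and C2 and O7 from the other: `[CH:6]#[N+:5][O-:9].c1ccc([C:2](c2ncco2)=[O:7])cc1>>c1ccc([C@:2]2(c3ncco3)[O:9][N:5]=[CH:6][O:7]2)cc1`. Two bonds form, C6-O7 and O9-C2, and they close that ring. O7-C2 drops to a single bond. C6-N5 is drawn as a triple bond in the starting molecule and as a double bond in the ring.

What exactly is altered? The hydrogen member carries hydrogen on C6, and the bromo member carries bromine on that atom, as in `[O-][N+]#CBr`. The other molecule, `O=C(c1ccccc1)c1ncco1`, stays unchanged. The group therefore sits on an atom that gains a bond. Before this bromine gets credit for anything, what has to be known? What does the replacement do to the barrier? What happens at the transition state, and where does each step end?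

An energy needs its terms stated. The setting, unless another is named: electronic energy, ωB97M-V/def2-TZVP//B3LYP-D3(BJ)/def2-SVP, the gas phase, with a barrier measured from the separated molecules. The barrier comes first, and the calculation finds that going from the hydrogen member to the bromo member lowers the barrier in electronic energy above the separated molecules at ωB97M-V/def2-TZVP//B3LYP-D3(BJ)/def2-SVP in the gas phase by 4.4 kcal/mol, from 16.6 kcal/mol to 12.2 kcal/mol.

Two barriers are two numbers; the saddle points behind them still have to be looked at, and the terms for that need stating too: bond orders are Wiberg bond orders in the IAO basis and charges are IAO charges, at B3LYP-D3(BJ)/def2-SVP. Where on the path does each saddle point stand? In the calculation, the transition state is early in both members.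

The group stands on C6. The bond to ask about next is C6-O7, then O9-C2. How much of its change in bond order has each made in the hydrogen member, and how much in the bromo member? What charges do C6 and O9 carry there, and what charges do O7 and C2 carry? One comparison covers all of these questions: the two members are about the same in the share of its change in bond order that C6-O7 has made, the share of its change in bond order that O9-C2 has made, the charge on C6, the charge on O9, the charge on O7 and the charge on C2, all at the transition state.

Where does each step end? For the finished rings, the reaction energy in electronic energy between the separate, relaxed molecules of the two sides at ωB97M-V/def2-TZVP//B3LYP-D3(BJ)/def2-SVP in the gas phase for the bromo member, -39.1 kcal/mol, is lower than that for the hydrogen member, -33.2 kcal/mol.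

A careful reader also wants the two barriers at the level used for the geometries. There, the barrier in electronic energy above the separated molecules at B3LYP-D3(BJ)/def2-SVP in the gas phase for the hydrogen member, 12.3 kcal/mol, is higher than that for the bromo member, 8.7 kcal/mol.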